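Read the groups off the drawing: `c1([nH]cc(c(O)c1C(=O)OCCC[CH:1]=[CH2:8])-c1ccc(cc1)O)=O.C1CCCCC1[C:5]#[N+:7][O-:3]>>c1(c(c(-c2ccc(O)cc2)c[nH]c1=O)O)C(OCCC[C@@H:1]1[O:3][N:7]=[C:5]([CH2:8]1)C1CCCCC1)=O`. C8 is a terminal methylene end, bonded only to C1. C1 carries a chain of three methylene groups that runs to the ester oxygen. Beyond that oxygen lie the ester group and its substituted ring, and none of their atoms are among the reacting atoms. On the other partner, C5 carries the cyclohexyl ring and has a triple bond to N7, and N7 is bonded to O3. C8-C5 and C1-O3 form, C8-C1 turns into a single bond, and C5-N7 turns into a double bond. In the product, C1, C8, C5, N7 and O3 make up one ring.

This is a cycloaddition of a nitrile oxide to a terminal alkene.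

The forecaster was shown the structures, the changing bonds, the method and the questions, and no number. The forecaster expected an early transition state because the reaction should be strongly exothermic. The forecaster reasoned that carbon-carbon bonding at the terminal C8 should run ahead. The forecaster thought the alkyl chain on C1 would keep the C1-O3 contact long. For the barrier, the forecaster reasoned that alkyl groups on both partners should lower the value of the parent reaction. The cyclohexyl group was thought to add only a minor cost. The forecaster also argued that weak contact between the ester end and the nitrile oxide should lower the apparent barrier slightly. Behind both geometries and energies stands OrbMol v2, which is a neural network potential. The potential imitates ωB97M-V with def2-TZVPD. A small network taught on related steps at the potential's target DFT level corrected geometries and energies alike.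

Now the saddle point itself. The computed structure shows C8-C5 measuring 2.18 Å and C1-O3 at 2.30 Å at the saddle. The finished ring has C8-C5 at 1.51 Å in the path's last minimum and a C1-O3 distance of 1.45 Å in the path's last minimum. The blind forecast of 2.24 Å for C8-C5 in the transition structure was 0.06 Å too long. As for the oxygen contact, the guess of 2.41 Å for C1-O3 turned out 0.11 Å too long.

How far have the bonds changed there? GFN2-xTB provided charges and Wiberg bond orders. The new bonds carry a C8-C5 bond order of 0.26 in the transition structure and a C1-O3 bond order of 0.18. Beside them stand a C8-C1 bond order of 1.70 and a C5-N7 bond order of 2.11. Which partner gives up charge? The substrate has given up electron density at the saddle point, and the cyclohexyl nitrile oxide has taken up electron density at the transition state.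

What is the barrier? Numbers mean gas-phase electronic energy, counted from the isolated molecules. The calculation arrives at a 12.8 kcal/mol barrier. The blind forecast of 10.0 kcal/mol for the barrier proved 2.8 kcal/mol too low. Overall the step comes to a -48.6 kcal/mol reaction energy between the separate, relaxed molecules of both sides. The barrier rests on one initial conformer.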